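Which bonds change when this nitrile sulfide meets this imine, and what sits at the atoms that react?

Take the groups at the reacting atoms in the step as drawn: `FC(F)[C:3]#[N+:6][S-:4].C/[CH:9]=[N:2]/c1ccc([N+](=O)[O-])cc1>>C[C@H:9]1[S:4][N:6]=[C:3](C(F)F)[N:2]1c1ccc([N+](=O)[O-])cc1`. On the left, C3 carries a difluoromethyl group and has a triple bond to N6. N6 bears a formal positive charge and is bonded to S4, which bears a formal negative charge and has no other neighbour. In the imine, C9 carries a methyl group and one hydrogen and is doubly bonded to N2. N2 carries a para-nitrophenyl group, drawn trans to the methyl group across that double bond. As drawn, from left to right, this step is a 1,3-dipolar cycloaddition of a nitrile sulfide to an imine.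

The right side is a single molecule built on a five-membered ring, which runs from C3 through N2, C9, S4 and N6 back to C3. Two bonds form, and none breaks as drawn. C3-N2 is a new bond, joining the carbon of the nitrile sulfide to the imine nitrogen. S4-C9 is the other new bond, joining the sulfur end to the imine carbon. The triple bond C3-N6 is drawn as a double bond on the product side, and N2-C9 drops to a single bond. The formal charges on N6 and S4 are gone. S4 now has two neighbours, N6 and C9. C9 is now a stereocentre bearing the methyl group, hydrogen, S4 and N2, and the product is drawn with one defined configuration there.

A reaction energy is the difference between the separate, relaxed molecules of the two sides; all energies are electronic energies in the gas phase; the two levels differ in how the energy is computed, not in the structures: the geometries are those of B3LYP-D3(BJ)/def2-SVP. This step's reaction energy is -46.2 kcal/mol at M06-2X/def2-TZVP and -50.9 kcal/mol at ωB97M-V/def2-TZVP, a shift of -4.7 kcal/mol. In this class, with 71 steps counted, the median shift is -4.5 kcal/mol, with eight of ten between -5.2 kcal/mol and -3.7 kcal/mol; not among those counted, this step lies inside that span. With a further step of this class in hand, its reaction energy at M06-2X/def2-TZVP less 4.5 kcal/mol stands for the one at ωB97M-V/def2-TZVP, allowing 0.8 kcal/mol, that span's farthest reach from its median; such a margin covers the move from one level to the other and says nothing of the error left at the second. For this step the rule yields -46.2 kcal/mol less 4.5 kcal/mol, that is -50.7 kcal/mol, where ωB97M-V/def2-TZVP gives -50.9 kcal/mol, 0.2 kcal/mol away, inside the margin; if the 4.5 kcal/mol is left out, the gap comes to 4.7 kcal/mol.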